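On seeing `C/[N:1]=[CH:6]/[O:7][C:3](=O)c1ccccc1>>C[N:1]([CH:6]=[O:7])[C:3](=O)c1ccccc1`, the forecaster thought of a single acyl group moving from oxygen to nitrogen inside one molecule. The step drawn here, read from left to right, is a Mumm rearrangement.

The drawing can be read atom by atom. In the reactant `C/[N:1]=[CH:6]/[O:7][C:3](=O)c1ccccc1`, N1 carries a methyl group and is double-bonded to C6, which holds one hydrogen and O7. O7 is joined to C3, the carbonyl carbon that bears the phenyl ring. In the product `C[N:1]([CH:6]=[O:7])[C:3](=O)c1ccccc1`, N1 carries the methyl group, C6 and C3, and C6 is now a carbonyl carbon with O7 as its oxygen. At C3, N1-C3 forms and O7-C3 breaks. Between the neighbouring atoms, C6-O7 rises to a double bond and C6-N1 drops to a single bond.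

The forecaster pictured C3 bridged between N1 and O7 in a tight ring that also held C6. It expected C3 to become roughly tetrahedral on the way. The forecaster reasoned that the methyl group on N1 and O7 lay on opposite sides of the double bond. The lone pair of N1 should then sit on the side of O7 and reach toward C3 with no isomerisation needed. The forecaster judged N1 a reasonable nucleophile. Against this, the cyclic arrangement of these atoms should cost energy, and the lone pair would miss the ideal line of approach to C3. The forecaster inferred its barrier from these costs.

For the geometry, the product was expected to be clearly more stable than the reactant, which would push the transition state toward the reactant side. The forecaster argued that both partial bonds must be well formed for the bridging to happen. It expected a nearly symmetric arrangement at C3, with N1-C3 somewhat longer than O7-C3. The forecaster concluded that the transition state would be central.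

The calculation locates a saddle point with a single imaginary frequency of 392i cm-1. Now the bond that forms. The optimised structures have N1-C3 measuring 1.42 Å at the product end of the path and N1-C3 measuring 1.91 Å at the transition state. The forecast of 1.95 Å for N1-C3 is 0.04 Å longer than the calculated value and counts as a hit.

On the other side of C3 stands the bond that breaks. Here the path opens with O7-C3 measuring 1.41 Å at the reactant end of the path and arrives at O7-C3 measuring 1.82 Å at the transition state. The forecast of 1.80 Å for O7-C3 is 0.02 Å shorter than the calculated value and counts as a hit.

The next question is how high the climb is and where the step ends. The level is ωB97M-V/def2-TZVP//B3LYP-D3(BJ)/def2-SVP in the gas phase and the energies are given in electronic energy, unless something else is named; a barrier is counted from the minimum at the reactant end of the path. Between its two ends the step comes out at a reaction energy of -15.1 kcal/mol in electronic energy between the minima at the two ends of the path at ωB97M-V/def2-TZVP//B3LYP-D3(BJ)/def2-SVP in the gas phase. For the climb, several functionals can be set side by side. With the saddle point and the minima on both sides kept as optimised at B3LYP-D3(BJ)/def2-SVP, the barrier in electronic energy above the minimum at the reactant end of the path in the gas phase comes to 20.9 kcal/mol at B3LYP-D3(BJ)/def2-SVP, 25.9 kcal/mol at M06-2X/6-31G(d), 20.4 kcal/mol at PBE0-D3(BJ)/def2-TZVP, 22.4 kcal/mol at ωB97X-D/6-311+G(d,p) and 22.9 kcal/mol at ωB97M-V/def2-TZVP. The blind forecast of 30.0 kcal/mol for the barrier in electronic energy above the minimum at the reactant end of the path at ωB97M-V/def2-TZVP//B3LYP-D3(BJ)/def2-SVP in the gas phase lies 7.1 kcal/mol over the calculated value.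

What remains is the look of the saddle point itself. The bond orders are of Wiberg's kind, in the IAO basis and the charges are IAO charges, at B3LYP-D3(BJ)/def2-SVP. For the two bonds at C3, the calculation has a bond order of 0.42 for N1-C3 at the transition state and a bond order of 0.44 for O7-C3. The two bonds of the N1, C6, O7 chain show a bond order of 1.33 for C6-O7 and a bond order of 1.60 for C6-N1. Charges can be followed on the three atoms around the migrating carbon. The oxygen has O7 with a charge of -0.34 e at the reactant end of the path and O7 with a charge of -0.44 e at the transition state. The nitrogen has N1 with a charge of -0.32 e at the reactant end of the path and N1 with a charge of -0.27 e at the transition state. The carbon has C3 with a charge of 0.53 e at the reactant end of the path and C3 with a charge of 0.49 e at the transition state. The motion across the saddle point divides as well: N1-C3 makes up 43% of the stretching of the two forming and breaking bonds in the imaginary mode, and O7-C3 makes up 57% of the stretching of the two forming and breaking bonds in the imaginary mode. Measured against the two ends of the path, N1-C3 has covered 39% of the way to its product bond order at the transition state, and O7-C3 has covered 52% of the way to its product bond order. On average the two forming and breaking bonds stand at 45% of their change in bond order. The blind forecast that the transition state would be central holds: the transition state is central.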